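Two bonds have to be made in `C/[N+:9]([O-:6])=[CH:4]/c1ccccc1Cl.N#C[C:7]#[C:1]C#N>>C[N:9]1[O:6][C:1](C#N)=[C:7](C#N)[C@H:4]1c1ccccc1Cl`: C4-C7 and O6-C1. No bond has to be broken outright, and the rest of the work is a matter of bond order.

As drawn, from left to right, this step is a 1,3-dipolar cycloaddition of a nitrone to an alkyne.

Take the nitrone first, `C/[N+:9]([O-:6])=[CH:4]/c1ccccc1Cl`. Its reactive stretch is the chain C4, N9, O6. N9 carries a formal positive charge and O6 a formal negative charge. N9 also bears a methyl group and is double-bonded to C4. O6 bears nothing beyond N9. C4 carries one hydrogen and a chlorophenyl group, with the chlorine on the ortho carbon of that ring.

The partner is the alkyne `N#C[C:7]#[C:1]C#N`, a chain of four carbons with a nitrogen at each end. C7 and C1 are the two inner carbons, joined by the triple bond, and each bears one cyano group. The molecule is symmetrical as drawn, so the labels are the only thing that tells C1 from C7. The labels say that O6 goes to C1 and C4 goes to C7.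

Now follow the electrons' bookkeeping into the product, `C[N:9]1[O:6][C:1](C#N)=[C:7](C#N)[C@H:4]1c1ccccc1Cl`. The new bond C4-C7 joins the aryl-bearing carbon of the nitrone to one alkyne carbon. The new bond O6-C1 joins the oxygen to the other alkyne carbon. C4-N9 drops to a single bond. C7-C1 drops to a double bond, and it keeps a cyano group at each end. N9-O6 is drawn as a single bond on both sides of the arrow, and the formal charges on N9 and O6 are gone from the product.

Walking round the product, N9 is bonded to O6, O6 to C1, C1 to C7, C7 to C4, and C4 back to N9, so a ring closes with the methyl group still on N9. C4 now holds four different groups: hydrogen, the chlorophenyl group, N9 and C7. It is drawn with a defined configuration.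

The cyano groups themselves are drawn alike on both sides. At the saddle point, the reacting atoms form a ring of five atoms.

Counted from the complex of the two partners, the energies are electronic, at B3LYP-D3(BJ)/def2-SVP in the gas phase; how far a bond has come is measured by the share made of its change in Wiberg bond order from end to end of the path.

13.5 kcal/mol is the barrier, -32.8 kcal/mol the reaction energy.

The saddle point has C4-C7 at 2.31 Å (bond order 0.27) and O6-C1 at 1.90 Å (bond order 0.42).

33%: so far, on the mean, the two forming bonds have come at the saddle point; over 223 steps of the class, computed alike, the median is 31%, and the middle eight tenths run from 28% to 33%: this step lies at the upper edge of that span, within a point of its end.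

These steps split at their median reaction energy, -43.3 kcal/mol: the more downhill half has its saddle points at a median of 29%, the other half at 32%: in this class the bonds have come less far at the saddle points of the more downhill steps; this step is of the less downhill half.

Three classes computed alike, in the order of their median reaction energies, each with that median and with the median of how far the bonds have come at its saddle points: this step's class, 223 steps: -43.3 kcal/mol, 31%; a [2+2] cycloaddition of a ketene with a carbonyl compound to a beta-lactone, 342 steps: -30.7 kcal/mol, 34%; a Nazarov cyclisation, 34 steps: -2.8 kcal/mol, 45%.

Within 3 points of the median of this step's class: there lie eight of ten or more of its steps, and so much a next step of the class has to allow for; less far the more downhill that next step is. For steps much like this one the more reliable ωB97M-V/def2-TZVP puts the reaction energy about 10 kcal/mol lower than B3LYP-D3(BJ)/def2-SVP does, which would make it about -43 kcal/mol for this step.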